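`[H]/N=C(\N)[NH:9][O:1][CH:2](C)C`

What separates the barrier of this step in two kinds of calculation, where does the step stand among its class, and what allowance does that give for a next step? On N9 of the reactant sits a carbon that also bears an imine group and an amino group, O1 joins N9 to C2, and C2 carries two methyl groups and one hydrogen: `[H]/N=C(\N)[NH:9][O:1][CH:2](C)C>>[H]/N=C(\N)[N@@H+:9]([O-:1])[CH:2](C)C`. The bonds that change in this step: a carbon-nitrogen bond forms and a carbon-oxygen bond breaks; the members of its class, steps that start from one molecule, drawn from two public data sets and recomputed here, share this pattern. For the class it counts which bonds change and which of them share an atom, nothing else in the molecule; no member has more than 10 non-hydrogen atoms. The reactant is one neutral molecule, a guanidine whose third nitrogen, N9, holds one hydrogen and the oxygen O1. The group bound to O1 is an isopropyl group, with C2 as the carbon that bears the oxygen. O1 has two neighbours, N9 and C2, and no formal charge. The three reacting atoms form an open chain with O1 in the middle, and the molecule has no ring. C2-O1 breaks and C2-N9 forms in the same step. In the product, the new bond C2-N9 gives N9 four neighbours: the guanidine carbon, its hydrogen, O1 and C2. N9 now carries a formal positive charge, while O1, bound to N9 alone, carries a formal negative charge. C2 now bears nitrogen in place of oxygen. Both barriers are electronic energies in the gas phase, counted from the minimum at the reactant end of the path, on geometries from B3LYP-D3(BJ)/def2-SVP. Between B3LYP-D3(BJ)/def2-SVP and ωB97M-V/def2-TZVP this step's barrier moves by -0.7 kcal/mol: from 69.1 kcal/mol to 68.4 kcal/mol. Over 120 steps of the class, computed alike, that change has a median of -0.6 kcal/mol; its middle eight tenths run from -2.1 kcal/mol to +3.6 kcal/mol: this step lies inside that span. Here the allowance outweighs the class's median move, -0.6 kcal/mol; for a next step computed alike expect the barrier at ωB97M-V/def2-TZVP within 4.2 kcal/mol of its barrier at B3LYP-D3(BJ)/def2-SVP plus the class's median: of the steps counted, eight of ten or more bear that out. Left as it stands, this step's 69.1 kcal/mol at B3LYP-D3(BJ)/def2-SVP lies 0.7 kcal/mol from its barrier at ωB97M-V/def2-TZVP; the sum with the median, 68.5 kcal/mol, is 0.1 kcal/mol off, within the allowance. This step is one of the 120 steps counted.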